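The forecaster had the structures, the bonds that change, the level and the medium, and it had no number of the calculation. Hidden from it were the height of the barrier, the distances at the saddle point and the state of every bond there. A sceptic begins with the drawing, which is the one thing beyond dispute. The reaction as drawn is `[CH2:9]=[NH+:4][CH2-:7].CC(=O)OCC[C:6]#[CH:5]>>CC(=O)OCC[C:6]1=[CH:5][CH2:9][NH:4][CH2:7]1`.

As drawn, from left to right, this step is a 1,3-dipolar cycloaddition of an azomethine ylide to an alkyne.

Partner A is `[CH2:9]=[NH+:4][CH2-:7]`, which bears N4, C7 and C9, and partner B is `[CH:5]#[C:6]CCOC(C)=O`, which bears C5 and C6. In partner A the nitrogen N4 stands between C9 and C7, with a formal positive charge on N4 and a formal negative charge on C7. In partner B the triple bond is terminal: C5 bears a hydrogen, and C6 bears the two-carbon chain that leads to the ester group. C9-C5 and C7-C6 form, and a ring of five atoms closes. C9-N4 drops to a single bond, and C5-C6 drops to a double bond.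

What might someone reason from that much? The forecaster judged that this unsubstituted dipole would lie high in energy and be strongly nucleophilic. It reasoned that the frontier gap toward even this plain alkyne should be tiny. The forecaster assumed that the ester group was too remote to conjugate with the triple bond. From this it expected a low barrier above the complex of the two partners. The forecaster reasoned that any imbalance should come from the alkyne, because the dipole is symmetric. It argued that C5 should have the larger coefficient in the alkyne's pi orbitals. The forecaster expected C9-C5 to run ahead at a shorter distance, while it expected C7-C6 to lag at a longer one. The forecaster concluded that a low barrier and an exothermic ring closure should place the transition state early.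

Each of those claims needs testing, and the first thing to establish is what kind of path connects the partners to the ring. The optimised structure has a single imaginary frequency of 283i cm-1. The path runs in one stage.

The next thing to establish is height, and height needs a convention. Here the level is ωB97M-V/def2-TZVP//B3LYP-D3(BJ)/def2-SVP in the gas phase, energies are told in electronic energy and a barrier is measured from the complex of the two partners, save where something else is named. How high is the climb from the complex? The calculation gives a 4.4 kcal/mol barrier in electronic energy above the complex of the two partners at ωB97M-V/def2-TZVP//B3LYP-D3(BJ)/def2-SVP in the gas phase. The blind forecast of 8.0 kcal/mol for the barrier in electronic energy above the complex of the two partners at ωB97M-V/def2-TZVP//B3LYP-D3(BJ)/def2-SVP in the gas phase lies 3.6 kcal/mol over the calculated value.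

And what waits at the far end? The ring arrives with a reaction energy that comes to -84.1 kcal/mol in electronic energy between the minima at the two ends of the path at ωB97M-V/def2-TZVP//B3LYP-D3(BJ)/def2-SVP in the gas phase.

Energies say nothing yet about geometry, so the two forming bonds come next, one at a time. How wide is the first gap at the saddle point? The optimised structure has C9-C5 measuring 2.52 Å at the transition state. The forecast of 2.28 Å for C9-C5 is 0.24 Å shorter than the calculated value.

And the second gap, on the carbon that carries the chain? Here the structure has C7-C6 measuring 2.51 Å. The forecast of 2.42 Å for C7-C6 is 0.09 Å shorter than the calculated value and counts as a hit.

What distance remains to be covered? The path ends with C9-C5 measuring 1.51 Å at the product end of the path and C7-C6 measuring 1.52 Å.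

A distance alone leaves open how much bonding exists across it, and that question needs terms of its own. For what comes next, charges are IAO charges and bond orders are Wiberg bond orders in the IAO basis, at B3LYP-D3(BJ)/def2-SVP.

Which pairing of frontier orbitals has the narrower spacing? The gap from the HOMO of partner B to the LUMO of partner A at B3LYP-D3(BJ)/def2-SVP, 7.4 eV, is larger than the gap from the HOMO of partner A to the LUMO of partner B at B3LYP-D3(BJ)/def2-SVP, 4.4 eV.

Has charge crossed between the partners by the saddle point? Partner A has given up 0.12 e of charge at the transition state, and partner B has taken up 0.12 e of charge at the transition state.

What bonding is there across the two gaps? The bond order of C9-C5 at the transition state, 0.21, and that of C7-C6, 0.20, are about the same.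

And what of the bonds that were there from the start? The saddle point shows a bond order of 1.36 for C9-N4 at the transition state, a bond order of 1.36 for N4-C7 and a bond order of 2.66 for C5-C6.

How much of the whole change in the new bonds has happened at this point? C9-C5 stands at 19% of its change in bond order, and C7-C6 stands at 18% of its change in bond order.

Does one of them run in front? C9-C5 and C7-C6 are about equally far along at the transition state, with a synchronicity of 0.98 at the transition state.

One question remains open: where on the path does the saddle point stand?

The blind forecast that the transition state would be early holds: the saddle point is early.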